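Notes to self on `Fc1ccc([N:6]=[N+:1]=[N-:2])cc1.CO[CH:9]=[CH2:4]>>CO[C@@H:9]1[N:2]=[N:1][N:6](c2ccc(F)cc2)[CH2:4]1`.

The forecaster reasoned straight away from polarity and thought the methoxy group would set the two ends of the alkene apart. As drawn, from left to right, this step is a 1,3-dipolar cycloaddition of an azide to an alkene. Partner A is `[N-:2]=[N+:1]=[N:6]c1ccc(F)cc1`, which bears N1, N2 and N6, and partner B is `[CH2:4]=[CH:9]OC`, which bears C4 and C9.

Read off the drawing first. On the azide, N6 carries the fluorophenyl ring, N1 is the middle nitrogen and N2 the terminal one. On the alkene, C9 carries the methoxy group and C4 is the methylene end. Two bonds form, N6-C4 and N2-C9, and the product is a five-membered ring of N6, N1, N2, C9 and C4. C4-C9 drops to a single bond, and so does N6-N1. N2 ends up joined to N1 and C9, and N6 keeps its aryl ring and gains C4.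

The forecaster reasoned that the methoxy group would make C4 the nucleophilic end of the alkene and would let C9 bear positive charge. It mistook N6 for the electrophilic site of the azide and the terminal N2 for the nucleophilic end, though in an azide the substituted nitrogen is the nucleophilic end and the terminal nitrogen the electrophilic one. It judged the fluorine on the ring to have only a mild effect on that supposed role. The forecaster inferred that donation from C4 into N6 would be the dominant interaction. It pictured C9 as partly cationic with help from the oxygen, and it pictured N2 as partly anionic. It concluded that N6-C4 should be noticeably shorter than N2-C9 at the saddle point. Both bonds should still be far from their final lengths, and that should place the transition state in the middle of the path. For the height, the forecaster assumed that an aryl azide and an alkene of this kind would react at a moderate pace. It expected the count from the loosely bound complex to add to the figure from the separated molecules.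

On to the calculation. Order of work from here: the two distances, then how far along the saddle point stands, then the energies.

The computed saddle point has an N6-C4 distance of 2.12 Å at the transition state. The forecast of 2.15 Å for N6-C4 was 0.03 Å too long, which counts as a hit. At the other end of the ring, the optimised structure has an N2-C9 distance of 2.16 Å. The forecast of 2.35 Å for N2-C9 was 0.19 Å too long. Side by side, N6-C4 at the transition state, 2.12 Å, is shorter than N2-C9, 2.16 Å. For scale, the finished ring has an N6-C4 distance of 1.46 Å at the product end of the path and an N2-C9 distance of 1.49 Å.

How far along does that put the saddle point? By bond order is meant the Wiberg bond order in the IAO basis, by charge the IAO charge, at B3LYP-D3(BJ)/def2-SVP. The two forming bonds show a bond order of 0.34 for N6-C4 at the transition state and a bond order of 0.34 for N2-C9. The three bonds already in place show a bond order of 1.38 for N6-N1, a bond order of 1.48 for C4-C9 and a bond order of 2.06 for N2-N1. Measured along the path, N6-C4 has covered 35% of the way to its product bond order, and N2-C9 has covered 36% of the way to its product bond order. On average the two forming bonds stand at 36% of their change in bond order. The blind forecast that the transition state would be central does not hold: the saddle point is early. As for the course of the path, along the path the bonds change in one stage, and along the path N2-C9 and N6-C4 change together.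

Now the energy side. Unless the sentence names something else, read every energy as electronic energy with zero-point energy at ωB97M-V/def2-TZVP on geometries from B3LYP-D3(BJ)/def2-SVP in the gas phase and every barrier as measured from the complex of the two partners. In the split of the climb, the electronic distortion energy of partner A at B3LYP-D3(BJ)/def2-SVP in the gas phase, 23.9 kcal/mol, is larger than that of partner B, 9.6 kcal/mol. Against those two costs stands an electronic interaction energy of -16.0 kcal/mol between the two distorted partners at the transition state at B3LYP-D3(BJ)/def2-SVP in the gas phase.

The far end of the path goes in the notes too, and for it the calculation has a reaction energy that comes to -22.8 kcal/mol between the minima at the two ends of the path, in electronic energy with zero-point energy at ωB97M-V/def2-TZVP//B3LYP-D3(BJ)/def2-SVP in the gas phase.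

Last comes the climb that the whole forecast was aimed at. Keeping the structures of the saddle point and of the minima on both sides as B3LYP-D3(BJ)/def2-SVP gave them, the barrier in electronic energy with zero-point energy above the complex of the two partners in the gas phase is 22.4 kcal/mol at B3LYP-D3(BJ)/def2-SVP, 26.4 kcal/mol at M06-2X/6-311+G(d,p), 21.9 kcal/mol at PBE0-D3(BJ)/def2-SVP, 28.2 kcal/mol at ωB97X-D/def2-TZVP and 26.7 kcal/mol at ωB97M-V/def2-TZVP. The blind forecast of 19.0 kcal/mol for the barrier in electronic energy with zero-point energy above the complex of the two partners at ωB97M-V/def2-TZVP//B3LYP-D3(BJ)/def2-SVP in the gas phase was 7.7 kcal/mol too low.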